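`C1C[N+:1]([O-:2])=[CH:7]C1.CC/[CH:6]=[N:5]/C`

Two bonds have to be made in this step, C7-C6 and O2-N5, and the reaction as drawn is `C1C[N+:1]([O-:2])=[CH:7]C1.CC/[CH:6]=[N:5]/C>>CC[C@H:6]1[C@H:7]2CCC[N:1]2[O:2][N:5]1C`. Nothing comes off either partner. The double bonds C7-N1 and C6-N5 each drop to a single bond. The step drawn here, read from left to right, is a 1,3-dipolar cycloaddition of a nitrone to an imine. This way round is one of two ways in which these two partners could add; calculation alone does not settle which way such partners take in an experiment.

Start with the left-hand partner, `[O-:2][N+:1]1=[CH:7]CCC1`, a five-membered ring of one nitrogen and four carbons. N1 carries the formal plus charge and O2 the formal minus charge. N1 is double-bonded to C7, and C7 carries one hydrogen. The other partner, `CC/[CH:6]=[N:5]/C`, is an open-chain imine. C6 carries an ethyl group and one hydrogen, it is double-bonded to N5, and N5 carries a methyl group. Both groups stay where they are on the way across.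

The product is `CC[C@H:6]1[C@H:7]2CCC[N:1]2[O:2][N:5]1C`, and it carries no formal charges. It has two five-membered rings that share one bond. The new ring runs N1, O2, N5, C6, C7 and back to N1. O2 is now bonded to both nitrogens, N1 and N5, and C6 and C7 are each a stereocentre as drawn.

Now the path, from the reactant end. Here the level is B3LYP-D3(BJ)/def2-SVP in the gas phase, energies are told in electronic energy and a barrier is measured from the complex of the two partners, save where something else is named. By bond order is meant the Wiberg bond order in the IAO basis. Two gaps are worth watching all the way, C7-C6 and O2-N5: 1% of the way along the stretch of the path in which the bonds change, the electronic energy at B3LYP-D3(BJ)/def2-SVP in the gas phase lies 10.0 kcal/mol above the complex of the two partners; C7-C6 measures 2.63 Å (bond order 0.06), O2-N5 measures 2.59 Å (0.04).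

Where does the transition state lie? The transition state lies at 59% of the stretch of the path in which the bonds change. The path taken here is the endo one: the ethyl group on C6 points to the side of N1, the dipole's middle atom.

How high is the climb? The calculation puts it at a barrier of 28.0 kcal/mol above the complex of the two partners, in electronic energy at B3LYP-D3(BJ)/def2-SVP in the gas phase. Beside it stands a barrier of 31.6 kcal/mol above the complex of the two partners, in electronic energy at ωB97M-V/def2-TZVP//B3LYP-D3(BJ)/def2-SVP in the gas phase.

How far have the forming bonds C7-C6 and O2-N5 come at the transition state? The two forming bonds have made 51% of their change in bond order at the transition state, on average: by that measure (under 40% early, over 60% late) it is central; where it lies on the way, in per cent of the stretch, is another measure. The path runs in one stage.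

Then look again at C7-C6 and O2-N5: 98% of the way along the stretch of the path in which the bonds change, the electronic energy at B3LYP-D3(BJ)/def2-SVP in the gas phase lies 20.0 kcal/mol above the complex of the two partners; C7-C6 measures 1.59 Å (bond order 0.92), O2-N5 measures 1.64 Å (0.79). At 98% of that stretch the path is not yet at its end: the energy there lies 3.9 kcal/mol above the minimum at the product end of the path. The calculation gives a 16.1 kcal/mol reaction energy between the minima at the two ends of the path, in electronic energy at B3LYP-D3(BJ)/def2-SVP in the gas phase.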